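`C[CH:4]1C([C:7](O)=[O:3])[CH:8]1[NH2:6]`

At the saddle point the reacting atoms O3, H6, N6, C8, C4 and C7 form a ring of six atoms, and every bond that changes in this step lies on that ring. The reactant `C[CH:4]1C([C:7](O)=[O:3])[CH:8]1[NH2:6]` is a cyclopropane that carries three groups, one on each ring carbon: a methyl group on C4, an amino group with N6 on C8, and a carboxylic acid group whose carbonyl carbon is C7 and whose carbonyl oxygen is O3. The product is `[H]/[N:6]=[CH:8]/C1[C:7](O)([OH:3])[CH:4]1C`. Reading one structure against the other gives the changes. The ring bond C8-C4 breaks, which opens the original cyclopropane. C4-C7 forms, so a new three-membered ring closes that now contains the former carboxyl carbon. The hydrogen H6 changes its partner: N6-H6 breaks and O3-H6 forms. C8-N6 rises to a double bond, which leaves an imine group outside the new ring, and C7-O3 drops to a single bond, so C7 ends with two hydroxyl groups. Two bonds form and two break, and the methyl group stays on C4 throughout.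

The saddle point and the minima on both sides of it were optimised at B3LYP-D3(BJ)/def2-SVP in the gas phase; every other level enters as a single point on those structures. How high is the barrier of such a reorganisation at the level of the optimisation? What does the dispersion term contribute to it? And what do the other levels give for the same saddle point? For the energies a convention is needed: barriers are counted from the minimum at the reactant end of the path; unless something else is named they are given in electronic energy, in the gas phase, at B3LYP-D3(BJ)/def2-SVP.

For the step itself the calculation finds a barrier in electronic energy above the minimum at the reactant end of the path at B3LYP-D3(BJ)/def2-SVP in the gas phase that comes to 55.6 kcal/mol. The product minimum lies at a 24.6 kcal/mol reaction energy in electronic energy between the minima at the two ends of the path at B3LYP-D3(BJ)/def2-SVP in the gas phase.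

The nearest relative by name is the level that leaves out the dispersion term. It yields a barrier in electronic energy above the minimum at the reactant end of the path at B3LYP/def2-SVP//B3LYP-D3(BJ)/def2-SVP in the gas phase that comes to 55.8 kcal/mol. As for the term itself, at B3LYP-D3(BJ)/def2-SVP, in electronic energy, the D3(BJ) dispersion term moves the barrier, counted from the minimum at the reactant end of the path, by 0.3 kcal/mol, which counts as about the same. The reaction energy there is a 25.0 kcal/mol reaction energy in electronic energy between the minima at the two ends of the path at B3LYP/def2-SVP//B3LYP-D3(BJ)/def2-SVP in the gas phase.

Two levels with the other basis set remain. The single points at one of them return a barrier in electronic energy above the minimum at the reactant end of the path at M06-2X/def2-TZVP//B3LYP-D3(BJ)/def2-SVP in the gas phase that comes to 61.3 kcal/mol. Against the level of the optimisation, going from B3LYP-D3(BJ)/def2-SVP to M06-2X/def2-TZVP//B3LYP-D3(BJ)/def2-SVP, in electronic energy in the gas phase, raises the barrier, counted from the minimum at the reactant end of the path, by 5.7 kcal/mol. The two minima are separated by a 24.6 kcal/mol reaction energy in electronic energy between the minima at the two ends of the path at M06-2X/def2-TZVP//B3LYP-D3(BJ)/def2-SVP in the gas phase.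

The remaining level has a barrier in electronic energy above the minimum at the reactant end of the path at ωB97M-V/def2-TZVP//B3LYP-D3(BJ)/def2-SVP in the gas phase that comes to 61.0 kcal/mol. It comes with a 25.3 kcal/mol reaction energy in electronic energy between the minima at the two ends of the path at ωB97M-V/def2-TZVP//B3LYP-D3(BJ)/def2-SVP in the gas phase. Here, going from B3LYP-D3(BJ)/def2-SVP to ωB97M-V/def2-TZVP//B3LYP-D3(BJ)/def2-SVP, in electronic energy in the gas phase, raises the barrier, counted from the minimum at the reactant end of the path, by 5.5 kcal/mol.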